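Question: in `[H]/[N:3]=[C:2](\C)N.C[CH2:5][CH:9]=O>>C[C@:2](N)([NH:3][CH:9]=O)[CH2:5]C`, which bonds have to be made and broken, and how far apart do the barriers of this step lie in two kinds of calculation on one set of geometries, both within its class and for a next step of that class?

This step is classed by the bonds that change in it: a carbon-carbon bond forms, a carbon-nitrogen bond forms, a carbon-carbon bond breaks and a carbon-nitrogen double bond becomes a single bond; the other members are steps that start from two molecules, taken from a public data set and computed anew, that share this pattern. Membership goes by the changing bonds and by which of them share an atom, not by what else the molecules bear; the largest member has 10 non-hydrogen atoms.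

C5-C2 and C9-N3 have to be made and C5-C9 has to be broken, while C2-N3 drops to a single bond. One molecule, `[H]/[N:3]=[C:2](\C)N`, is acetamidine: C2 carries a methyl group and an amino group and is double-bonded to N3, which carries one hydrogen. The other, `C[CH2:5][CH:9]=O`, is propanal: C9 is the aldehyde carbon, with its oxygen and one hydrogen, and C5 is the methylene carbon that joins C9 to a terminal methyl group. At the saddle point the reacting atoms C2, N3, C9 and C5 form a ring of four atoms. In the product, `C[CH2:5][C@@:2](C)(N)[NH:3][CH:9]=O`, the ethyl group built on C5 stands on C2 and the formyl group built on C9 stands on N3. C2 now bears four different groups, methyl, amino, ethyl and the formylamino group, and is drawn with one configuration; N3 bears one hydrogen.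

Counted from the separated molecules: electronic energies, gas phase, geometries from B3LYP-D3(BJ)/def2-SVP throughout. From B3LYP/def2-SVP to B3LYP-D3(BJ)/def2-SVP this step's barrier goes from 60.9 kcal/mol to 53.7 kcal/mol: by -7.2 kcal/mol. Among the 44 steps of its class computed alike the median move is -6.8 kcal/mol; between -8.2 kcal/mol and -5.1 kcal/mol lie eight of ten: this step lies inside that span. Take the barrier at B3LYP/def2-SVP of a next step computed alike and add the median of its class; the barrier at B3LYP-D3(BJ)/def2-SVP should lie within 1.7 kcal/mol of that: in the class itself that held for eight of ten or more of the steps. Left as it stands, this step's 60.9 kcal/mol at B3LYP/def2-SVP lies 7.2 kcal/mol from its barrier at B3LYP-D3(BJ)/def2-SVP; with the median added the sum reads 54.1 kcal/mol and misses by 0.4 kcal/mol: within the allowance. This step is one of the 44 steps counted.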